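A: Here is the step as drawn: `C[SiH2:3][CH2:6][C@H:8](c1cccc(C#N)c1)[F:1]>>C[SiH2:3][F:1].N#Cc1cccc([CH:8]=[CH2:6])c1`. The forecaster thought at once of one concerted event, in which fluorine would cross from C8 to Si3 while Si3 would part from C6. The step drawn here, read from left to right, is a four-centre beta-elimination of a 2-substituted ethylsilane.

B: What can anyone read off the drawing?

A: On the left, Si3 carries a methyl group and two hydrogens and is bonded to C6. C6 is bonded to C8, and C8 bears F1, one hydrogen and a benzene ring with a cyano group in the meta position. On the right, Si3 keeps its methyl group and holds F1, while C6 and C8 form a vinyl group on the same ring. In the drawing Si3-F1 forms, Si3-C6 breaks, C8-F1 breaks and C6-C8 rises to a double bond.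

B: And the height of the climb, seen from the structures alone?

A: The forecaster reasoned that fluorine would leave C8 as a partially negative atom and land on electropositive silicon. It expected C8 to take on positive charge, with aid from the ring and from the silicon on C6. The forecaster thought the meta cyano group would blunt the aid of the ring. The forecaster argued that a four-centre exchange would bend the angles at silicon and carbon, and that this would cost energy despite the favourable bonds gained.

B: And the geometry at the top?

A: The forecaster assumed that bond making and bond breaking would be synchronous, and it expected a transition state in the middle of the path. The forecaster reasoned that the carbon-fluorine bond would have to stretch considerably before silicon could bind fluorine well. It expected the silicon-fluorine distance to stay somewhat beyond its product value at that point.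

B: Now the calculation. What does the climb cost?

A: One convention comes with the answer: energies are given in electronic energy at ωB97M-V/def2-TZVP//B3LYP-D3(BJ)/def2-SVP in the gas phase and a barrier is counted from the minimum at the reactant end of the path, unless something else is named. The climb comes out as a barrier of 31.8 kcal/mol at ωB97M-V/def2-TZVP//B3LYP-D3(BJ)/def2-SVP in the gas phase, in electronic energy, above the minimum at the reactant end of the path. The blind forecast of 36.0 kcal/mol for the barrier in electronic energy above the minimum at the reactant end of the path at ωB97M-V/def2-TZVP//B3LYP-D3(BJ)/def2-SVP in the gas phase turned out 4.2 kcal/mol too high. Over the whole step, the calculation then has a -21.3 kcal/mol reaction energy at ωB97M-V/def2-TZVP//B3LYP-D3(BJ)/def2-SVP in the gas phase, in electronic energy, between the minima at the two ends of the path.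

B: Take the bond from carbon to fluorine.

A: The optimised structures give C8-F1 at 1.39 Å at the reactant end of the path and C8-F1 at 1.93 Å at the transition state. The forecast of 2.05 Å for C8-F1 turned out 0.12 Å too long, which counts as a hit.

B: And the new bond on silicon?

A: The computed geometries have Si3-F1 at 1.64 Å at the product end of the path and Si3-F1 at 1.90 Å at the transition state. The forecast of 1.88 Å for Si3-F1 turned out 0.02 Å too short, which counts as a hit.

B: The bond that silicon gives up?

A: In the calculation it runs from Si3-C6 at 1.91 Å at the reactant end of the path to Si3-C6 at 2.09 Å at the transition state.

B: Which bond carries the motion across the top?

A: The structure has a single imaginary frequency of 451i cm-1. C8-F1 makes up 59% of the stretching of the three forming and breaking bonds in the imaginary mode, while Si3-F1 makes up 22% of the stretching of the three forming and breaking bonds in the imaginary mode and Si3-C6 makes up 19% of the stretching of the three forming and breaking bonds in the imaginary mode.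

B: And in bond order, where does each bond stand?

A: Here by bond order is meant the Wiberg bond order in the IAO basis, by charge the IAO charge, at B3LYP-D3(BJ)/def2-SVP. The computed structure carries Si3-F1 with a bond order of 0.33 at the transition state, Si3-C6 with a bond order of 0.55 and C8-F1 with a bond order of 0.29. Between the two carbons stands C6-C8 with a bond order of 1.30. The bond order of C8-F1 at the transition state, 0.29, is smaller than that of Si3-C6, 0.55.

B: And as a share of the whole change?

A: Si3-F1 has covered 49% of the way to its product bond order at the transition state, and Si3-C6 has covered 39% of the way to its product bond order. C8-F1 has covered 67% of the way to its product bond order. C8-F1 is further along than Si3-C6 at the transition state. The bond changes are thus less synchronous than the forecaster assumed.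

B: And across all three?

A: On average the three forming and breaking bonds stand at 52% of their change in bond order at the transition state. The blind forecast that the transition state would be central holds: the saddle point is central.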